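Begin with the drawing, the one thing here that can be checked by eye: `CC[C:1]1=[CH:2][CH:3]=[CH:6][C@@:7]1(C)[CH:5]=O>>CC[C@:1]1([CH:5]=O)[CH:2]=[CH:3][CH:6]=[C:7]1C`. In the reactant, C7 carries two groups: a methyl group and the formyl group, whose carbon is C5. C1, the ring neighbour of C7, carries an ethyl group, and C2, C3 and C6 each carry one hydrogen. In the product the formyl group stands on C1 beside the ethyl group, and C7 keeps its methyl group.

Which bonds must change? C5-C1 forms and C5-C7 breaks. Around the ring, C7-C6 rises to a double bond, C2-C3 rises to a double bond, C1-C2 drops to a single bond and C3-C6 drops to a single bond. The step drawn here, read from left to right, is a [1,5]-sigmatropic shift of an acyl group around a cyclopentadiene ring.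

What would one expect from the structures alone? The forecaster reasoned that C5 could bridge C1 and C7 in a three-centre arrangement. It reasoned that the carbonyl group should accept electron density from the diene. It thought that a methyl group would need a higher barrier, so the climb here should stay clearly below that. The forecaster judged the ethyl group on C1 and the methyl group on C7 to be almost equivalent electronically. Neither group should then pull the transition state toward one end, and that state should be central. The two bonds should change together in one motion, with no intermediate and no hidden second stage.

Terms come next: unless something else is named, barriers are counted from the minimum at the reactant end of the path and given in electronic energy, in the gas phase, at B3LYP-D3(BJ)/def2-SVP. The charges are IAO charges and the bond orders are of Wiberg's kind, in the IAO basis.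

Where do C5, C1 and C7 stand on the climb? At 25% of the stretch of the path in which the bonds change, the electronic energy at B3LYP-D3(BJ)/def2-SVP in the gas phase is 5.8 kcal/mol above the minimum at the reactant end of the path, with C5-C1 at 2.14 Å (bond order 0.14), C5-C7 at 1.61 Å (0.81).

And the saddle point itself, where along the way does it lie? The transition state lies at 52% of the stretch of the path in which the bonds change.

How far have the bond changes come there? The blind forecast that the transition state would be central holds: judged by how far the bond changes have come at the transition state, 50% on average (under 40% early, over 60% late), the transition state is central; the per cent of the stretch says where it lies on the way, which is another measure.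

What about C5-C1 and C5-C7 taken one by one? C5-C1 has made half of its change by 54% of the stretch of the path in which the bonds change, and C5-C7 has made half of its change by 50% of that stretch. Turning to the sequence of those two bonds: the blind forecast that the two bonds would change together along the path is left without a verdict here.

How high is that saddle point? The climb comes out as a 14.1 kcal/mol barrier in electronic energy above the minimum at the reactant end of the path at ωB97M-V/def2-TZVP//B3LYP-D3(BJ)/def2-SVP in the gas phase. Beside it stands a 13.3 kcal/mol barrier in electronic energy above the minimum at the reactant end of the path at B3LYP-D3(BJ)/def2-SVP in the gas phase. The blind forecast of 16.0 kcal/mol for the barrier in electronic energy above the minimum at the reactant end of the path at B3LYP-D3(BJ)/def2-SVP in the gas phase was 2.7 kcal/mol too high.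

How much of C5-C7 is left on the other side of the saddle point? At 99% of the stretch of the path in which the bonds change, the electronic energy at B3LYP-D3(BJ)/def2-SVP in the gas phase is 2.1 kcal/mol above the minimum at the reactant end of the path, with C5-C1 at 1.57 Å (bond order 0.86), C5-C7 at 2.23 Å (0.10). The point at 99% of that stretch is not the path's end: its energy stands 2.1 kcal/mol above the minimum at the product end of the path. The calculation gives a reaction energy that comes to 0.0 kcal/mol in electronic energy between the minima at the two ends of the path at B3LYP-D3(BJ)/def2-SVP in the gas phase.

The blind forecast that the path would run in one stage holds: the path has a single stage.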